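In `N#CC[N+:1]([CH-:4][CH:6]=[CH2:8])=[CH2:3]>>N#CC[N:1]1[CH:4]=[CH:6][CH2:8][CH2:3]1`, C3-C8 has to be made and no bond has to be broken outright: N1-C3 and C6-C8 each drop to a single bond, and C4-C6 rises to a double bond. The reactant is an open chain of five atoms, C3, N1, C4, C6 and C8, with formal charges of opposite sign on neighbouring atoms: N1 carries the positive charge and C4 the negative one. At one end of that chain stands C3, a methylene group doubly bonded to N1; at the other stands C8, the methylene end of a vinyl group. C4 bears one hydrogen and that vinyl group. N1 bears a third group, a cyanomethyl group, whose nitrile carbon lies two bonds from N1. The product is a five-membered nitrogen ring with no formal charges and one carbon-carbon double bond. In it C3 and C8 are ring methylene groups bonded to each other, N1 is a neutral ring nitrogen, and C4 and C6 each bear one hydrogen.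

We have computed 35 reactions of this reaction's class ourselves and counted them into a card (the numbers of one class's reactions, counted together); as drawn, each of them is a 1,5-electrocyclisation of a C-vinyl azomethine ylide; they all start from an azomethine ylide with a CH2 end, a vinyl group as the only group on its other carbon and a carbon group other than methyl on nitrogen. The setting: electronic energy, ωB97M-V/def2-TZVP//B3LYP-D3(BJ)/def2-SVP, the gas phase; a barrier is measured from the minimum at the reactant end of the path. The card's barriers: median 8.1 kcal/mol; eight in ten from 7.6 kcal/mol to 9.4 kcal/mol. How far the median of the others carries as an estimate, the members show: left out in turn and given it, they are missed by 0.8 kcal/mol on the mean; for 89% of them it lies within two kcal/mol. Estimated from the other members alone, this reaction's barrier is 8.1 kcal/mol. For this reaction the calculation gives a barrier of 8.8 kcal/mol. This barrier lies inside the span in which eight of ten of the card's barriers lie. Estimate and calculation lie 0.7 kcal/mol apart, the estimate too low; on the mean the card errs by 0.8 kcal/mol, so this miss is about as large. At the saddle point, for C3-C8 eight of ten of the card's reactions have 2.46 Å to 2.52 Å, the card estimates 2.49 Å, and the calculation gives 2.49 Å.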